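`C[CH:1]1O[C:8]1(C)[NH:6][CH:3]=O`

Four atoms, C1, C3, N6 and C8, make up the ring in which the bonds change at the saddle point of this step: `C[CH:1]1O[C:8]1(C)[NH:6][CH:3]=O>>[H]/[N:6]=[C:8](/C)O[CH:1](C)[CH:3]=O`. A carbon-carbon bond forms, a carbon-carbon bond breaks, a carbon-nitrogen bond breaks and a carbon-nitrogen single bond becomes a double bond: this step and the other members of its class, steps that start from one molecule, taken from two public data sets and computed anew, share this pattern of bonds. Membership goes by the changing bonds and by which of them share an atom, not by what else the molecule bears; the largest member has 10 non-hydrogen atoms. The reactant, `C[CH:1]1O[C:8]1(C)[NH:6][CH:3]=O`, is an epoxide: a three-membered ring of C1, C8 and one oxygen. C1 bears a methyl group and a hydrogen. C8 bears a methyl group and the nitrogen N6, and it has no hydrogen of its own. N6 bears a hydrogen and the formyl carbon C3, which carries a hydrogen of its own and a double bond to oxygen. C1 and C3 stand at the two ends of the chain C1, C8, N6, C3, with no bond between them. In this step C1-C3 forms and N6-C3 breaks, which hands the formyl group from the nitrogen to C1. C8-C1 breaks as well, and that opens the three-membered ring at its carbon-carbon edge. C8-N6 rises to a double bond. The product, `[H]/[N:6]=[C:8](/C)O[CH:1](C)[CH:3]=O`, is an open-chain imidate. C1 now bears the formyl group and is tied to C8 through the oxygen alone, and C8 carries the new double bond to N6, which has one hydrogen as its sole substituent. The two barriers told here count from the minimum at the reactant end of the path; in this class one molecule passes through the saddle point; all at B3LYP-D3(BJ)/def2-SVP, geometries and harmonic frequencies too, as an ideal gas at 298.15 K and 1 atm. To reach a free energy of activation the electronic barrier is corrected for zero-point energy, for thermal enthalpy and, through minus the temperature times its change, for entropy. This step's barrier is 77.7 kcal/mol in electronic energy and 76.6 kcal/mol in free energy: a correction of -1.1 kcal/mol. -3.0 kcal/mol is the median correction over 151 of the class's steps, and -4.1 kcal/mol to -1.5 kcal/mol holds four in five of them; the step told here lies over that range. An estimate for a further step of the class: its electronic barrier with 3.0 kcal/mol taken off, give or take 1.5 kcal/mol; at least four counted steps in five bear that out. For this step the median correction gives 74.7 kcal/mol, the computed barrier 76.6 kcal/mol: a gap of 1.9 kcal/mol, outside the margin.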